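What is the barrier of `C[BH-:8](C)[N+:9](C(F)(F)F)=[CH2:7]>>C[B:8](C)[N:9](C(F)(F)F)[CH3:7]`, and how far does it depend on the kind of calculation? The bond to make is H8-C7 and the bond to break is B8-H8. The step drawn here, read from left to right, is a hydride shift from boron to carbon in the Lewis adduct of a borane and an imine. The step starts from the Lewis adduct of the borane and the imine, and the B-N bond stays; the saddle point and the path are computed here for that adduct alone, in the gas phase. In the reactant, B8 carries two methyl groups, the hydrogen H8 and the formal negative charge, and its fourth bond goes to N9. N9 carries the formal positive charge, a trifluoromethyl group and a double bond to C7, a methylene end with two hydrogens. H8 leaves B8 for C7, and those two atoms share the neighbour N9. In the same step C7-N9 drops to a single bond. In the product, `C[B:8](C)[N:9]([CH3:7])C(F)(F)F`, C7 is a methyl group on N9 that holds the former H8, and B8 bears three substituents and no formal charge, as N9 bears none. Barriers from the reactant at its lowest located minimum, in electronic energy, in the gas phase, on geometries optimised at B3LYP-D3(BJ)/def2-SVP. At M06-2X/def2-TZVP this step's barrier is 18.6 kcal/mol, at ωB97M-V/def2-TZVP 17.8 kcal/mol: a move by -0.8 kcal/mol. In its class 108 steps are computed alike, median move -0.5 kcal/mol; eight of ten are found in the span from -0.9 kcal/mol to +0.3 kcal/mol: this step lies inside that span. The class's median move, -0.5 kcal/mol, is slight, and the allowance is what counts; take what M06-2X/def2-TZVP gives for the barrier of a next step computed alike, add the class's median, and the result estimates the ωB97M-V/def2-TZVP barrier within an allowance of 0.8 kcal/mol: eight of ten or more of the counted steps lay inside. Left as they are, this step's two barriers are 0.8 kcal/mol apart; the sum with the median, 18.1 kcal/mol, is 0.3 kcal/mol off, within the allowance. This step belongs to the 108 steps counted.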